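`[H]/N=[C:9](\N)[CH:3]=O.C[CH:7]=[CH2:8]`

Bonds to make and break here: C7-C9, C8-C3, C9-C3, plus C7-C8, all in the drawn reaction `[H]/N=[C:9](\N)[CH:3]=O.C[CH:7]=[CH2:8]>>[H]/N=[C:9](\N)[C@@H:7](C)[CH2:8][CH:3]=O`. Sorted by what happens to the bonds, this step stands with steps that start from two molecules, from a public data set, recomputed at one level, in which likewise two carbon-carbon bonds form, a carbon-carbon bond breaks and a carbon-carbon double bond becomes a single bond. In the steps of one class the same bonds change and the same ones share an atom; the members have at most 10 non-hydrogen atoms.

Notes on the partners. `[H]/N=[C:9](\N)[CH:3]=O` is a small open chain with two carbons, C9 and C3, and C9-C3 is the one carbon-carbon bond it has. C9 carries a double bond to an imine nitrogen with its hydrogen and a single bond to an amino group. C3 is the carbon of a formyl group, carrying the doubly bonded oxygen and one hydrogen. `[CH2:8]=[CH:7]C` is propene: C7 is the inner alkene carbon, carrying the methyl group and one hydrogen, and C8 is the methylene end.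

C9-C3 breaks. C7-C9 forms, C8-C3 forms, and C7-C8 drops to a single bond. At the saddle point the reacting atoms C3, C7, C8 and C9 form a ring of four atoms. New in the product `[H]/N=[C:9](\N)[C@@H:7](C)[CH2:8][CH:3]=O` are the two carbon-carbon bonds: C7 now bears the amidine carbon C9, the methyl group and one hydrogen, and is a stereocentre; C8 is a methylene bonded to C7 and to the formyl carbon C3.

One level throughout, B3LYP-D3(BJ)/def2-SVP, gas phase, geometries and harmonic frequencies included; in this class two molecules meet at the saddle point; each barrier is taken from the separated molecules. Zero-point energy is what a molecule's vibrations keep at absolute zero; a barrier takes in its change from starting point to saddle point. In electronic energy the barrier is 51.7 kcal/mol, with zero-point energy 52.8 kcal/mol: this step's correction comes to +1.1 kcal/mol. Among 186 steps of this class the correction runs from +0.1 kcal/mol to +1.5 kcal/mol in four cases of five, with +0.9 kcal/mol as its median; the step told here lies inside that range. An estimate for a further step of the class: its electronic barrier and 0.9 kcal/mol on top, give or take 0.8 kcal/mol; at least four counted steps in five bear that out. Here: 51.7 kcal/mol plus 0.9 kcal/mol makes 52.6 kcal/mol, against 52.8 kcal/mol computed: 0.2 kcal/mol apart, inside the margin.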